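Notes for later, on the ring closure of `[NH:7]=[NH+:4][NH-:2]` with `[CH:1]#[CH:3]`. Only hydrogens sit on the reacting atoms: N7, N4 and N2 carry one hydrogen each, and so do C1 and C3. Neither partner has any other group, so the chain of three nitrogens and the two carbons of the triple bond are all there is to follow. Formal charges as drawn: N4, the middle nitrogen, is positive; N2, at one end of the chain, is negative; N7, at the other end, is neutral and double-bonded to N4. With labels, the step reads `[NH:7]=[NH+:4][NH-:2].[CH:1]#[CH:3]>>[NH:7]1[NH:4][NH:2][CH:3]=[CH:1]1`.

Now the bonds, read off the drawing. N7 ends up bonded to C1 and N2 ends up bonded to C3, so N7-C1 forms and N2-C3 forms. Two bonds form and none breaks. N7-N4 drops to a single bond. C1-C3 is a triple bond as drawn in the reactant and a double bond as drawn in the product. The product is a five-membered ring with three nitrogens in a row and one carbon-carbon double bond, and it carries no formal charges.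

What is open? How high is the barrier to this ring closure? Where on the path does the transition state lie? Do N7-C1 and N2-C3 change together or one after the other? Which of them has come further at the transition state, and where does each reach its midpoint?

Conventions for everything below: the level is B3LYP-D3(BJ)/def2-SVP in the gas phase and the energies are given in electronic energy, unless something else is named; a barrier is counted from the complex of the two partners. Bond orders are Wiberg bond orders in the IAO basis.

Now walk the path from the reactant end. The landmark to find is the transition state, so where does it lie? The transition state comes at 40% of the stretch of the path in which the bonds change. Judged by how far the bond changes have come, the transition state is early. And how high is it? The climb comes out as a 15.8 kcal/mol barrier in electronic energy above the complex of the two partners at B3LYP-D3(BJ)/def2-SVP in the gas phase. Beside it stands an 18.0 kcal/mol barrier in electronic energy above the complex of the two partners at ωB97M-V/def2-TZVP//B3LYP-D3(BJ)/def2-SVP in the gas phase.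

Next, look at the two bonds in the making, N7-C1 and N2-C3, and at the energy beside them. 40% into the stretch of the path in which the bonds change, the electronic energy at B3LYP-D3(BJ)/def2-SVP in the gas phase stands at 15.8 kcal/mol above the complex of the two partners; N7-C1 is 2.15 Å long (bond order 0.37), N2-C3 is 2.15 Å long (0.37).

Do these two bonds change one after the other? Along the path N7-C1 and N2-C3 change together. Which of the two has come further at the transition state? At the transition state, N7-C1 and N2-C3 are about equally far along. And where does each reach its midpoint? N7-C1 is half changed at 51% of the stretch of the path in which the bonds change, and N2-C3 is half changed at 51% of that stretch.

Then on to the product end of the path, where the five-membered ring stands. What do N7-C1 and N2-C3 look like there, and where is the energy now? 98% into the stretch of the path in which the bonds change, the electronic energy at B3LYP-D3(BJ)/def2-SVP in the gas phase stands at 40.7 kcal/mol below the complex of the two partners; N7-C1 is 1.53 Å long (bond order 1.00), N2-C3 is 1.53 Å long (1.00).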